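On the board we draw `C(n1c(C(O)=O)[cH:6][c:5]2c1cc[n:2][c:7]2-[c:8]1[c:1]2c(cccc2)cc[cH:3]1)c1noc(n1)-c1ccccc1`, molecule A. We enter at the phenyl ring, step onto the oxadiazole that carries it, cross the methylene link and land on the nitrogen of a pyrrole holding a carboxylic acid. That pyrrole is fused to a pyridine, and the pyridine carbon C7 is bonded to C8 of a naphthalene. The origin of energies and coordinates is a neural network potential, OrbMol v2. We circle the bond C7-C8 in chalk and read its neighbours. Next to the axis of molecule A, N2 is bare, C5 belongs to a fused ring, C3 bears a hydrogen and C1 belongs to a fused ring. Now we spin the naphthalene in our minds. The step, each time, is the passage of two linked aromatic rings through a common plane. We follow the edges as they meet. At the top of the barrier C5 of molecule A faces C3 and N2 faces C1. Where C5 of molecule A passes C3, H6···H3 closes to 1.73 Å at the top of the barrier. The angle between the two ring planes of molecule A moves from about 55° through 1° at the top of the barrier to about 55°.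

Next we draw `c1c(Nc2c3cccc[c:11]3[c:14](-[c:12]3[cH:9]ccc4[c:13]3[cH:10]ccn4)[n:15]n2)ccc(c1)C(C)(C)C`, molecule B. This walk begins at the tert-butyl group, crosses its phenyl ring and passes through a secondary amine nitrogen into a phthalazine. At the opposite carbon of that phthalazine, C14, we step across to C12 of a quinoline. Of the four atoms beside the axis of molecule B, C11 belongs to a fused ring, N15 is bare, C13 belongs to a fused ring and C9 bears a hydrogen. Going through the plane brings C13 of molecule B past N15 and C9 past C11. Where C13 of molecule B passes N15, the nearest approach is H10···N15 at 2.08 Å. The twist about C12-C14 of molecule B is about 65° in the starting form, 11° at the top of the barrier and about 65° in the final form.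

Last comes `O1CCCN1CCC(N1CCc2[nH][n:18][c:16]([c:17]2C1)-[c:22]1[c:21]2[cH:20]cccc2cc[cH:19]1)=O`, molecule C. Our walk opens at an isoxazolidine, whose nitrogen carries an ethylene chain up to an amide carbonyl. The amide nitrogen lies in a ring fused to a pyrazole, and the pyrazole carbon C16 is bonded to C22 of a naphthalene. Of the four atoms beside the axis of molecule C, C19 bears a hydrogen, C21 belongs to a fused ring, N18 is bare and C17 belongs to a fused ring. In the flat form of molecule C C21 lines up with N18, and C19 with C17. On the edge where C21 of molecule C faces N18, the closest contact at the top of the barrier is H20···N18 at 2.12 Å. In the starting form the twist of one ring against the other of molecule C is about 45°, at the top of the barrier 7°, in the final form about 55°.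

How do the barriers rank across these drawings? We note where the numbers come from before we write any down. The potential was trained to match ωB97M-V/def2-TZVPD. Then we label the energy axis on the board. The zero is the first minimum, with gas-phase electronic energy. We write down a barrier of 9.2 kcal/mol for molecule A and a climb of 16.1 kcal/mol to the saddle point for molecule B. Beside them goes a climb of 4.0 kcal/mol to the saddle point for molecule C. One starting conformer of each molecule was followed. We then compare the two ends of each path. End minus start of molecule A comes to 0.0 kcal/mol, and the two count as level. The end of molecule B lies at 0.1 kcal/mol against the start, which counts as level. End minus start of molecule C comes to 0.4 kcal/mol, and the two count as level. That ends our tour of the paths. One transition state was located in each molecule, and others may exist. Now we return to the question on the board. The barriers rise in the order molecule C, molecule A, molecule B. We add a last line under that order, with the drawings still in view. These molecules differ in more than the groups beside the axis.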